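A: Here is the step as drawn: `c12c(sc(c2)-c2c3c(n([C@@H]4CCN(C4)C(=O)[C:6](CN(C)C)=[CH2:5])c2)ncnc3N)c(OC)cc(c1)C.C[CH:2]C>>c1c(-c2sc3c(c2)cc(cc3OC)C)c2c(n1[C@H]1CN(CC1)C(=O)[C:6](CN(C)C)[CH2:5][CH:2](C)C)ncnc2N`. C6 carries the amide carbonyl group and a methylene bearing the dimethylamino group. C5 is the methylene end of the alkene and carries two hydrogens. C2 is the radical carbon of the isopropyl radical, with two methyl groups on it.

B: And the rest of the substrate?

A: The amide nitrogen sits in a five-membered ring.

B: Which bonds change?

A: C5-C2 forms, C5-C6 becomes single, and no bond breaks as drawn. In the product the radical centre is C6, next to the carbonyl group.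

A: The step is an addition of a carbon radical to the unsubstituted end of an alkene that bears a carbonyl group.

B: What is open, then? How close are C2 and C5 in the transition state, how long is C5-C6 there, how large is the barrier, and where does the step end?

A: The optimised transition state has C5-C2 at 2.34 Å in the transition structure, with C5-C6 at 1.35 Å in the transition structure.

B: And C5-C6 on the two sides?

A: Beside those, the computation returns C5-C6 at 1.33 Å at the path's start and C5-C6 measuring 1.49 Å at the path's product end.

B: And the barrier?

A: For the energies, the measure is gas-phase electronic energy, from the partners' complex. The origin of both geometries and energies is OrbMol v2, a neural network potential. This step has a 5.9 kcal/mol barrier. The start is one located arrangement of the partners, in one conformer, which need not be the lowest.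

B: Where does the step end?

A: It comes out with a reaction energy that comes to -28.9 kcal/mol between the two end minima. The potential mimics ωB97M-V with def2-TZVPD.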